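`CC[C@@H]1C[C:5](=[O:4])c2ccccc2N1.[RuH2:3]<-1<-2(<-[C-]#[O+])<-[P](C)(CC[NH:6]2CC[P]1(C)C)C`

The ketone you asked about is a dihydroquinolinone: C5 carries O4 and sits in a ring fused to a benzene ring, that ring also holds a nitrogen with an ethyl-bearing carbon beside it, and the drawing sets the whole molecule apart from the ruthenium complex, bonded to nothing there. Here is the step, ketone first and ruthenium complex second: `CC[C@@H]1C[C:5](=[O:4])c2ccccc2N1.[RuH2:3]<-1<-2(<-[C-]#[O+])<-[P](C)(CC[NH:6]2CC[P]1(C)C)C>>CC[C@@H]1C[C@H:5]([O-:4])c2ccccc2N1.[RuH+:3]<-1<-2(<-[P](C)(CC[NH:6]1CC[P]2(C)C)C)<-[C-]#[O+]`. The step is a hydride transfer from ruthenium to a carbonyl carbon, which gives an ion pair. Read the metal next. In the starting complex Ru3 bears carbon monoxide and an amine pincer with two dimethylphosphino arms. Ru3 also bears H3 and another hydrogen, and the pincer nitrogen, N6, lends electrons to Ru3 and carries H6. The neural network potential OrbMol v2 gave both geometries and energies. Now follow the atoms that move. By the drawing, C5-H3 forms, and Ru3-H3 breaks. In the drawn end, C5 is bonded to the former H3, O4 and two ring carbons, the link between C5 and O4 is a single bond, O4 carries a negative charge and Ru3 a positive one. Ru3 keeps its carbon monoxide, its pincer and its other hydrogen throughout, and the ethyl group and the ring nitrogen of the ketone stay untouched.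

The drawing leaves some things open. Are the two molecules apart before the step begins? The two molecules form a single complex at the start. Does Ru3 let H3 go entirely? The drawing leaves it out, but at the end H3 is still held by Ru3 as well. What does H6 do while C5 takes up H3? H6 stays on N6, and at the end it holds O4 in an ion pair, and its own move was not followed. What do the bonds measure in the first minimum and in the second minimum? No bond lengths are given for the start and the end, as too few were checked.

Take the transition state, then. How is H3 shared between its old partner and its new one? C5-H3 is 1.58 Å at the saddle point, and at the transition state Ru3-H3 measures 1.76 Å. What is the path of H3 like? At the saddle point the angle Ru3-H3-C5 comes to 150°. What has become of the carbonyl? O4-C5 is 1.26 Å in the transition state. And how do N6, H6 and O4 line up? At the transition state N6-H6 comes to 1.04 Å, and O4···H6 is 1.72 Å in the transition structure. The angle N6-H6-O4 is 164° at the transition state. Does the pincer nitrogen stay on the metal? At the transition state Ru3-N6 measures 2.18 Å.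

Now the energies. OrbMol v2 approximates ωB97M-V/def2-TZVPD; a small network trained at this level on similar steps corrected its electronic energies. Zero-point energy is not part of the electronic energies, while a hydrogen moves in this step. Numbers mean gas-phase electronic energy, counted from the first minimum. This step carries a 9.3 kcal/mol barrier. The start is one located arrangement of the partners, in one conformer, which need not be the lowest. Counted from the start, the final form is 7.0 kcal/mol higher, which leaves 2.3 kcal/mol for the reverse step. One barrier of the step, forward or back, lies near the method's error.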